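`CN(C)C(=O)[CH:2]=[N+:6]=[N-:1].C[C:8]#[C:5]Br`

A dimethylamide group and a hydrogen sit on C2, a methyl group sits on C8 and a bromine sits on C5 in the reaction as drawn, `CN(C)C(=O)[CH:2]=[N+:6]=[N-:1].C[C:8]#[C:5]Br>>CN(C)C(=O)[C@H:2]1[N:6]=[N:1][C:8](C)=[C:5]1Br`.

As drawn, from left to right, this step is a 1,3-dipolar cycloaddition of a diazo compound to an alkyne.

The first molecule, `CN(C)C(=O)[CH:2]=[N+:6]=[N-:1]`, is the diazo compound: a chain of C2, N6 and N1, with a double bond from C2 to N6 and another from N6 to N1. Its formal charges stand on the nitrogens, plus on the central N6 and minus on the terminal N1. The carbonyl carbon of the dimethylamide group is attached directly to C2, the carbon at one end of the reacting chain, and the amide nitrogen bears two methyl groups. The second molecule, `C[C:8]#[C:5]Br`, is the alkyne: a triple bond joins C5 and C8, with the bromine on C5 and the methyl group on C8, so the two alkyne carbons carry different groups.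

The drawing pairs the ends of the two molecules in a definite way: C2 is joined to the bromine-bearing C5, and N1 to the methyl-bearing C8. Two bonds form, C2-C5 and N1-C8. C2-N6 drops to a single bond, and C5-C8 drops to a double bond. N6-N1 is drawn as a double bond on both sides of the arrow. At the saddle point in the calculation, the reacting atoms C2, N6, N1, C8 and C5 form a ring of five atoms, and the amide carbonyl group is s-cis to the reacting C2-N6 double bond.

What is new in the product, `C[C:8]1=[C:5](Br)[C@@H:2](C(=O)N(C)C)[N:6]=[N:1]1`, is a ring through these atoms, drawn with no formal charges. C2 now bears its hydrogen, the dimethylamide group, N6 and C5, and is drawn as a stereocentre with one configuration. C5 still bears the bromine and C8 the methyl group.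

In this class two molecules meet at the saddle point; level, geometries and harmonic frequencies: B3LYP-D3(BJ)/def2-SVP; ideal gases, 298.15 K, 1 atm each; barriers count from the separated molecules.

Added here are the changes in zero-point energy and thermal enthalpy and the entropy term, which is minus the temperature times the change in entropy.

This reaction's barrier: 15.1 kcal/mol in electronic energy, 27.8 kcal/mol in free energy; the correction is +12.7 kcal/mol.

By itself the entropy term is +12.1 kcal/mol: two molecules that moved freely are one unit at the saddle point, and that motion is now vibration.

In the 227 reactions counted for this class the median correction is +12.8 kcal/mol, four in five from +11.6 kcal/mol to +14.4 kcal/mol; here it lies inside that range.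

For a further reaction of the class: its electronic barrier plus 12.8 kcal/mol, margin 1.6 kcal/mol: enough in at least four of five counted reactions.

This reaction's own sum, 27.9 kcal/mol, misses the computed 27.8 kcal/mol by 0.1 kcal/mol: inside the margin.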